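`Cl[C:5]#[N+:7][N-:3]c1ccccc1.COC(OC)[C:8]#[CH:6]>>COC(OC)[c:8]1[n:3](-c2ccccc2)[n:7][c:5](Cl)[cH:6]1`

`Cl[C:5]#[N+:7][N-:3]c1ccccc1.c1coc([C:8]#[CH:6])c1>>Cl[c:5]1[n:7][n:3](-c2ccccc2)[c:8](-c2ccco2)[cH:6]1`

The two reactions shown share their class: either one, taken from left to right as drawn, is a 1,3-dipolar cycloaddition of a nitrile imine to an alkyne.

Both reactions start from the same nitrile imine and from a terminal alkyne. In the nitrile imine, C5 carries chlorine and is triple-bonded to N7, N7 carries a formal plus charge, and N3 carries a formal minus charge and a phenyl ring. In the alkyne, C6 and C8 share the triple bond, and C6 carries a hydrogen. That is the left-hand side of the dimethoxymethyl member and of the 2-furyl member: two separate molecules in each. The right-hand side of each is one molecule, built on a five-membered ring of N3, N7, C5, C6 and C8, with the formal charges gone. Two new bonds stand there that the left-hand side lacks: C5-C6 and N3-C8. The triple bonds C5-N7 and C6-C8 are gone; each pair of atoms stays joined by a double bond of the ring.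

One group changes from one member to the other. In the dimethoxymethyl member it is a carbon bearing two methoxy groups and a hydrogen; in the 2-furyl member it is a furan ring, five-membered with one oxygen, bound through the carbon next to that oxygen. On the left-hand side this group sits directly on C8, an alkyne carbon whose bonds change. On the right-hand side it sits on the same atom, C8, now a ring carbon bonded to N3 and to C6.

Reactants and products keep their gas-phase structures, and the solvent model is applied to these in a single-point calculation; only the medium changes; the reaction energies stay electronic and at B3LYP-D3(BJ)/def2-SVP; for both members the reaction energy is taken between the separate, relaxed molecules of the two sides, right-hand side less left-hand side; which member has the lower, that is the more negative, reaction energy is said only for differences above 1.0 kcal/mol.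

In the gas phase the reaction energy of the dimethoxymethyl member is -115.6 kcal/mol and that of the 2-furyl member -112.2 kcal/mol, so that the dimethoxymethyl member lies 3.4 kcal/mol lower.

For the reaction energy in a conductor-like polarizable continuum model of toluene the calculation returns -115.0 kcal/mol for the dimethoxymethyl member and -111.6 kcal/mol for the 2-furyl member; the two differ by 3.4 kcal/mol, with the dimethoxymethyl member the lower.

The difference, the 2-furyl member's reaction energy less the dimethoxymethyl member's, is itself a reaction energy: that of a formal exchange, the 2-furyl member's reaction run forwards and the dimethoxymethyl member's run backwards.

The step from the gas phase to the conductor-like model of toluene changes the reaction energy of the dimethoxymethyl member by +0.6 kcal/mol and that of the 2-furyl member by +0.6 kcal/mol: the difference stays at +3.4 kcal/mol, the same to the tenth.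

For this class the count runs over 114 pairs, which draw on 136 reactions: one reaction energy shifts by 0.8 kcal/mol and a pair's difference by 0.3 kcal/mol (median sizes); in eight pairs out of ten the difference changes by 0.7 kcal/mol at most; ranking is possible in the gas phase for 87 pairs: in the conductor-like model of toluene the ranking comes out the same in 83, opposite in none, too close to call in 4; that count includes this pair.

For one more pair from the class, take the difference in the conductor-like model of toluene to be its value in the gas phase: within 0.7 kcal/mol of that value eight times out of ten; of the 87 ranked pairs the ranking survives in 83; the 0.3 kcal/mol of a difference compares with 0.8 kcal/mol for a reaction energy on its own: at least double; what is measured is the change of medium, not the error of the continuum model.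

The rule holds exactly here: the difference is the same to the tenth at both settings; and the dimethoxymethyl member keeps the lower reaction energy from the gas phase to the conductor-like model of toluene.

How often such an estimate holds was counted on some computed cases of the class; for further cases it may hold less often.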